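Student: If I see only the two drawn sides of `O=[C:8](O)[NH:3][CH2:9]O>>[H]/[N:3]=[CH:9]/O.O=[CH:8]O`, how high a barrier and what kind of saddle point does that suggest, and what does the calculation give?

Tutor: Let us take a forecaster who had nothing but the structures. The forecaster thought at once of the small ring that the reacting atoms would have to make. It reasoned that a hydrogen handed between two carbons with only one atom between them would have poor overlap, and that this should make the step costly. The forecaster argued that the groups around the ring would help. It pictured H9 departing like a hydride, with the hydroxyl oxygen on C9 expected to support the developing imine carbon. It reasoned that C8 should be willing to accept such a hydrogen. The forecaster concluded that these aids would reduce the cost and that the penalty of the ring would remain. For the geometry, the forecaster pictured the hydrogen roughly equidistant from the two carbons, so that C9-H9 would be stretched to a moderate degree. It reasoned that N3-C8 would need to weaken considerably, since the carbonyl carbon could accept the hydrogen only afterwards. The forecaster judged that all the changing bonds would sit near the middle of their change, and it guessed a central transition state.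

Now read the structures yourself. The reactant is `O=[C:8](O)[NH:3][CH2:9]O`. N3 sits between C8, which carries a carbonyl oxygen and a hydroxyl group, and C9, which carries a hydroxyl group and H9. In the products, `[H]/[N:3]=[CH:9]/O` and `O=[CH:8]O`, the C8-H9 bond forms, C9-H9 breaks, N3-C8 breaks, and C9-N3 rises to a double bond. The atoms C9, N3, C8 and H9 make a ring of four.

For the geometry of that ring the calculation gives C8-H9 at 1.30 Å and C9-H9 at 1.69 Å and N3-C8 at 1.54 Å at the transition state. A word on the other quantities: the charges are IAO charges and the bond orders are of Wiberg's kind, in the IAO basis, at B3LYP-D3(BJ)/def2-SVP on the data set's geometries. Around the ring the calculation gives a bond order of 0.56 for C8-H9 at the transition state, a bond order of 0.25 for C9-H9 and a bond order of 0.78 for N3-C8. Expressed as shares of each bond's change: C8-H9 has made 63% of its change in bond order, C9-H9 has made 74% of its change in bond order, and N3-C8 has made 33% of its change in bond order. On the bond to nitrogen set against the bond to hydrogen: at the transition state, N3-C8 is less advanced than C9-H9. As an average over the ring, the three forming and breaking bonds have made 57% of their change in bond order on average at the transition state. As for the hydrogen itself, the calculation gives H9 with a charge of -0.02 e.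

Next the energies, with their convention: barriers are counted from the reactant as the data set optimised it on its own; unless something else is named they are given in electronic energy, in the gas phase, at B3LYP-D3/TZVP. Bond orders and charges are ours, at B3LYP-D3(BJ)/def2-SVP on the geometries of the RGD1 data set; the energies are that set's own, at B3LYP-D3/TZVP; the set assigned the saddle point to this reaction with a trained classifier, and it reports no path followed from it at a DFT level. For the forward step the calculation gives a barrier in electronic energy at B3LYP-D3/TZVP in the gas phase (above the reactant as the data set optimised it on its own) that comes to 91.7 kcal/mol. Between the two sides it gives a 30.6 kcal/mol reaction energy in electronic energy at B3LYP-D3/TZVP in the gas phase (between the molecules of the two sides, each as the data set optimised it on its own). For the way back it gives a reverse barrier in electronic energy at B3LYP-D3/TZVP in the gas phase (above the separate products, each as the data set optimised it on its own) that comes to 61.1 kcal/mol.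

That leaves the verdicts, item by item. On the barrier: the blind forecast of 50.0 kcal/mol for the barrier in electronic energy at B3LYP-D3/TZVP in the gas phase (above the reactant as the data set optimised it on its own) came out 41.7 kcal/mol too low. On the breaking bond to hydrogen: the blind forecast of 1.38 Å for C9-H9 at the transition state came out 0.31 Å too short. On the bond between nitrogen and the carbonyl carbon: the forecast of 1.80 Å for N3-C8 came out 0.26 Å too long. On the character of the saddle point: the blind forecast that the transition state would be central holds: this is a central transition state.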